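`N#CC[C@@H:11]1[CH2:5][C@H:9]2[CH:2]=[CH:3][C@@H:6]1[CH:4]=[CH:8]2>>N#CC[CH:11]=[CH2:5].[cH:9]1[cH:2][cH:3][cH:6][cH:4][cH:8]1`

`Fc1cccc([C@@H:11]2[CH2:5][C@@H:9]3[CH:2]=[CH:3][C@H:6]2[CH:4]=[CH:8]3)c1>>Fc1cccc([CH:11]=[CH2:5])c1.[cH:9]1[cH:2][cH:3][cH:6][cH:4][cH:8]1`

Each of the two reactions drawn here, read from left to right, is a retro-Diels-Alder loss of an alkene from a bicyclooctadiene to an arene.

Both the cyanomethyl member and the 3-fluorophenyl member share one core, with the same labels in each. The bridgehead carbons C9 and C6 are joined by three bridges of two carbons each: C2-C3 and C4-C8, each drawn as a double bond, and C5-C11, drawn as a single bond. C5 is a methylene carbon, and C11 is a methine carbon. In both reactions two bonds break, C9-C5 and C6-C11, and no new bond forms between atoms that were apart. C11-C5 rises to a double bond. The atoms C9, C2, C3, C6, C4 and C8 stay connected and end as the ring of benzene, the product common to both members.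

The group that is changed stands on C11, a reacting atom: its bond to C6 is one of the two that break. In the cyanomethyl member, C11 bears a methylene carbon, which in turn bears the cyano group. In the 3-fluorophenyl member, C11 is bonded directly to a carbon of a benzene ring, and the fluorine stands meta to that point of attachment. The group stays on C11 in the second product, in which C11 and C5 are the two alkene carbons. The cyanomethyl member gives allyl cyanide, and the 3-fluorophenyl member gives a styrene with fluorine meta to the vinyl group.

Either member's barrier starts from the reactant at its lowest located minimum; all barriers here come from one level, B3LYP-D3(BJ)/def2-SVP, in the gas phase; two barriers that lie 1.0 kcal/mol or less apart count as too close to call; both kinds of energy are computed on one set of geometries, optimised at B3LYP-D3(BJ)/def2-SVP, with the harmonic frequencies from there; for the free energies every molecule counts as an ideal gas at 1 atm and 298.15 K.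

In electronic energy the barrier is 28.6 kcal/mol for the cyanomethyl member and 23.6 kcal/mol for the 3-fluorophenyl member: the 3-fluorophenyl member has the lower barrier, by 5.0 kcal/mol.

In free energy, the cyanomethyl member has a barrier of 25.7 kcal/mol and the 3-fluorophenyl member one of 20.7 kcal/mol: the 3-fluorophenyl member has the lower barrier, by 5.0 kcal/mol.

The cyanomethyl member's barrier moves by -2.9 kcal/mol from electronic energy to free energy, the 3-fluorophenyl member's by -2.9 kcal/mol: taken as the 3-fluorophenyl member's barrier less the cyanomethyl member's, the gap is -5.0 kcal/mol before the change and after, the same to the tenth.

Taking the counted pairs of the class together, 130 pairs of 110 reactions, the median size of a barrier's move is 2.9 kcal/mol, that of a gap's move 0.2 kcal/mol; 0.6 kcal/mol or less is the move of eight gaps in ten; the order that is called in electronic energy, in 61 pairs, stands in free energy in 60, is turned round in none and is too close to call in 1; this pair is among those counted.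

If a further pair of this class is in question, carry the gap over from electronic energy to free energy unchanged and allow 0.6 kcal/mol, which covers eight cases of ten; a single barrier is another matter: its median move, 2.9 kcal/mol, is at least twice the gap's, 0.2 kcal/mol; what is counted is what the change of the kind of energy does to a pair's gap, not the error of the harmonic treatment.

The gap of this pair moves by 0.0 kcal/mol, which lies within the 0.6 kcal/mol that covers eight cases of ten; the order of the two holds, with the 3-fluorophenyl member the lower in electronic energy as in free energy.

How often such an estimate holds was counted on some computed cases of the class; for further cases it may hold less often.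

Outside that comparison, on the same geometries, the more reliable ωB97M-V/def2-TZVP gives electronic barriers of 35.6 kcal/mol for the cyanomethyl member and 31.8 kcal/mol for the 3-fluorophenyl member.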